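We write the step up and begin from the bonds: `CC[C@@]1(C)C[C@H:3]2[CH:9]=[N:6][C@@H:1]1[N:8]=[N:2]2>>CC[C@@]1(C)C[CH:3]=[CH:9][N:6]=[CH:1]1.[N:2]#[N:8]`. Two bonds have to break, C3-N2 and N8-C1. Both tie the two-nitrogen bridge to the carbon skeleton, N2 to C3 and N8 to C1. No bond is made between atoms that are apart in the drawing; every other change is a change of bond order. C3-C9 rises to a double bond. C1-N6 rises to a double bond. N6-C9 drops to a single bond. N2-N8 rises to a triple bond.

As drawn, from left to right, this step is a retro-Diels-Alder loss of dinitrogen from the bicyclic adduct of an azine and an alkene.

Let us walk around the reactant, `CC[C@@]1(C)C[C@H:3]2[CH:9]=[N:6][C@@H:1]1[N:8]=[N:2]2`. It is bicyclic, and its carbon-nitrogen ring has six members. Going round that ring we pass the carbon with the ethyl and methyl groups, a methylene carbon, then C3, C9, N6 and C1. C3 and C1 are the bridgeheads, and the bridge between them is the double-bonded pair N2 and N8. C3, C9 and C1 each carry one hydrogen, and N6 carries none. Once the nitrogen pair has left as `N#N`, the six-membered ring of `CC[C@]1(C)[CH:1]=[N:6][CH:9]=[CH:3]C1` remains. Read around that product ring, the double bonds stand at C3-C9 and C1-N6, with the single bond N6-C9 between them. The carbon with the ethyl and methyl groups stays as drawn.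

What is open on the board? How high is the barrier to losing the nitrogen pair? Where along the path does the transition state lie? Do C3-N2 and N8-C1 change together, or one after the other? How many stages does the path have?

We need two conventions before we walk the path. Unless something else is named, an energy here is an electronic energy at B3LYP-D3(BJ)/def2-SVP in the gas phase, and a barrier is counted from the minimum at the reactant end of the path. Bond orders are Wiberg bond orders in the IAO basis and charges are IAO charges.

Now we set out from the reactant end, with our eyes on the two bonds to the bridge and on the energy. 1% into the stretch of the path in which the bonds change, the electronic energy at B3LYP-D3(BJ)/def2-SVP in the gas phase stands at 1.1 kcal/mol above the minimum at the reactant end of the path; C3-N2 is 1.58 Å long (bond order 0.87), N8-C1 is 1.56 Å long (0.88).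

Next we look for the top of the climb. The transition state lies at 26% of the stretch of the path in which the bonds change. The climb to that saddle point comes out as a barrier of 6.9 kcal/mol in electronic energy above the minimum at the reactant end of the path at B3LYP-D3(BJ)/def2-SVP in the gas phase, and beside it stands a barrier of 9.9 kcal/mol in electronic energy above the minimum at the reactant end of the path at ωB97M-V/def2-TZVP//B3LYP-D3(BJ)/def2-SVP in the gas phase. Judged by how far the bond changes have come, the transition state is early.

Now the two bonds to the bridge, side by side. How do C3-N2 and N8-C1 stand against each other at the saddle point? C3-N2 and N8-C1 are about equally far along at the transition state. And where does each one pass the middle of its change? C3-N2 reaches half of its change at 32% of the stretch of the path in which the bonds change, and N8-C1 reaches half of its change at 35% of that stretch. How many stages, then? The path has a single stage.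

We go on beyond the saddle point and look again at the same two bonds and at the energy. 51% into the stretch of the path in which the bonds change, the electronic energy at B3LYP-D3(BJ)/def2-SVP in the gas phase stands at 1.6 kcal/mol below the minimum at the reactant end of the path; C3-N2 is 2.11 Å long (bond order 0.24), N8-C1 is 2.03 Å long (0.28). At 51% of that stretch the path is not yet at its end: the energy there lies 32.6 kcal/mol above the minimum at the product end of the path. For the step from end to end the calculation gives a reaction energy of -34.2 kcal/mol in electronic energy between the minima at the two ends of the path at B3LYP-D3(BJ)/def2-SVP in the gas phase.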